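Let us start at the board with the step as drawn: `C[BH-:3](C)[O+:6]=[CH:9]CC(F)F>>C[B:3](C)[O:6][CH2:9]CC(F)F`. We read the left side atom by atom. B3 carries two methyl groups and H3, and it is bound to O6; the drawing gives B3 a formal negative charge and O6 a formal positive charge. O6 is drawn with a double bond to C9. C9 carries one hydrogen of its own and a methylene group, and that methylene group leads on to a carbon with two fluorines and one hydrogen. The two fluorines are therefore attached to neither reacting atom.

The step drawn here, read from left to right, is a hydride shift from boron to carbon in the Lewis adduct of a borane and a carbonyl compound.

Now the right side. B3 carries its two methyl groups and is bound to O6, and H3 is gone from it. O6 is joined to C9 by a single bond, and C9 carries the former H3 beside its own hydrogen and the same fluorinated chain. The drawing shows formal charges on neither B3 nor O6. B3 has four neighbours on the left and three on the right, C9 has three on the left and four on the right, and O6 has two on both sides of the arrow. Comparing the two sides, we can list what must change: H3-C9 forms, B3-H3 breaks, and C9-O6 drops to a single bond.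

We fix our terms for what comes. What follows is electronic energy at B3LYP-D3(BJ)/def2-SVP in the gas phase wherever nothing else is named, with each barrier counted from the minimum at the reactant end of the path. Charges are IAO charges and bond orders are Wiberg bond orders in the IAO basis. The path has a single stage.

We keep our eyes on H3, the atom shared by H3-C9 and B3-H3. In the calculation, 3% into the stretch of the path in which the bonds change, the electronic energy at B3LYP-D3(BJ)/def2-SVP in the gas phase stands at 11.0 kcal/mol above the minimum at the reactant end of the path; H3-C9 is 2.11 Å long (bond order 0.04), B3-H3 is 1.23 Å long (0.88).

Where on the path does the transition state lie? The transition state lies at 21% of the stretch of the path in which the bonds change.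

How high is that transition state? The calculation gives a barrier of 11.8 kcal/mol in electronic energy above the minimum at the reactant end of the path at B3LYP-D3(BJ)/def2-SVP in the gas phase. Beside it stands a barrier of 11.3 kcal/mol in electronic energy above the minimum at the reactant end of the path at ωB97M-V/def2-TZVP//B3LYP-D3(BJ)/def2-SVP in the gas phase.

How far have H3-C9 and B3-H3 come at the transition state? The two forming and breaking bonds have made 13% of their change in bond order at the transition state, on average: by that measure (under 40% early, over 60% late) it is early; where it lies on the way, in per cent of the stretch, is another measure.

We return to H3 and its two bonds, H3-C9 and B3-H3. On the computed path, 73% into the stretch of the path in which the bonds change, the electronic energy at B3LYP-D3(BJ)/def2-SVP in the gas phase stands at 14.5 kcal/mol below the minimum at the reactant end of the path; H3-C9 is 1.17 Å long (bond order 0.73), B3-H3 is 1.63 Å long (0.16). At 73% of that stretch the path is not yet at its end: the energy there lies 34.8 kcal/mol above the minimum at the product end of the path. The step carries a reaction energy of -49.3 kcal/mol in electronic energy between the minima at the two ends of the path at B3LYP-D3(BJ)/def2-SVP in the gas phase.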